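`C=C/[CH:9]=[CH:7]\[CH:8]=[CH:3]/[CH2:5]C1CCC1>>C=C[CH2:9]/[CH:7]=[CH:8]\[CH:3]=[CH:5]\C1CCC1` and `C=C/[CH:9]=[CH:7]\[CH:8]=[CH:3]/[CH2:5]OC(C)C>>C=C[CH2:9]/[CH:7]=[CH:8]\[CH:3]=[CH:5]\OC(C)C`.

One class holds both reactions shown: taken from left to right as drawn, either one is a [1,5]-sigmatropic hydrogen shift.

The single change between the two structures is the group on C5: a cyclobutyl ring in the cyclobutyl member, an isopropoxy group in the isopropoxy member. In the cyclobutyl member, a carbon of the four-membered ring is bonded to C5; in the isopropoxy member, the oxygen atom of the group is bonded to C5. The left-hand side of each reaction is an open chain of seven carbons in which three carbon-carbon double bonds alternate with single bonds, and C5, the saturated carbon at one end, carries H5 and the group. The right-hand side is an isomer of that chain, in which C9 is the saturated carbon and carries the former H5, and C5 is a carbon of a double bond at the end of the chain. The H5-C9 bond forms and H5-C5 breaks. C5-C3 rises to a double bond and C8-C7 rises to a double bond, while C3-C8 drops to a single bond and C7-C9 drops to a single bond. On both sides the group stands directly on C5, an atom whose bonds change, and three carbons, C3, C8 and C7, separate C5 from C9.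

Only the level changes; the reaction energies stay electronic and in the gas phase; lower means further towards the negative; at 1.0 kcal/mol or less apart, two reaction energies are too close to call; one definition serves both members: right-hand side less left-hand side, taken between the reactant and the product, each at its lowest located minimum; the same structures, those optimised at B3LYP-D3(BJ)/def2-SVP, are used at both levels. For the reaction energy at B3LYP-D3(BJ)/def2-SVP the calculation returns 4.9 kcal/mol for the cyclobutyl member and -1.3 kcal/mol for the isopropoxy member; the difference comes to 6.2 kcal/mol, and the lower value belongs to the isopropoxy member. At B3LYP-D3(BJ)/def2-TZVP, 4.1 kcal/mol is computed as the reaction energy of the cyclobutyl member, -0.8 kcal/mol as that of the isopropoxy member, so that the isopropoxy member lies 4.9 kcal/mol lower. Subtracting the cyclobutyl member's reaction energy from the isopropoxy member's gives the energy of a formal exchange: the isopropoxy member's reaction forwards, the cyclobutyl member's backwards. Between B3LYP-D3(BJ)/def2-SVP and B3LYP-D3(BJ)/def2-TZVP the shifts in reaction energy are -0.8 kcal/mol for the cyclobutyl member, +0.5 kcal/mol for the isopropoxy member; the difference between the two changes by 1.3 kcal/mol, from -6.2 kcal/mol to -4.9 kcal/mol. In this class, where 243 pairs of 139 reactions are counted, 0.3 kcal/mol is the median size of a difference's change, 0.4 kcal/mol that of a reaction energy's shift; in eight pairs out of ten the change is 0.6 kcal/mol or less; of 143 pairs with a lower member at B3LYP-D3(BJ)/def2-SVP, that member is still the lower at B3LYP-D3(BJ)/def2-TZVP in 124, the other one in none, and the call is too close in 19; this pair was itself counted for the class. Looking ahead to the next pair of this class, estimate the difference at B3LYP-D3(BJ)/def2-TZVP by the one at B3LYP-D3(BJ)/def2-SVP; eight times out of ten the two lie within 0.6 kcal/mol; of the 143 ranked pairs the ranking survives in 124; a difference changes by 0.3 kcal/mol in the median, a reaction energy on its own shifts by 0.4 kcal/mol: more, though not twice as much; the counts compare one setting with the other and give no verdict on either level. Held against that rule, this pair's difference changes by 1.3 kcal/mol, outside the rule's 0.6 kcal/mol; the ranking is the same both times: the isopropoxy member lies lower at B3LYP-D3(BJ)/def2-SVP and at B3LYP-D3(BJ)/def2-TZVP.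

How often such an estimate holds was counted on some computed cases of the class; for further cases it may hold less often.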